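`CC(C)O[C@@H]1C[C@H:6]2[N:2]=[N:8][C@:1]1(C)[N:5]=[N:3]2`

What happens to C1-N5, N3-C6 and the other bonds in `CC(C)O[C@@H]1C[C@H:6]2[N:2]=[N:8][C@:1]1(C)[N:5]=[N:3]2>>CC(C)O[C@@H]1C[CH:6]=[N:2][N:8]=[C:1]1C.[N:3]#[N:5]`?

As drawn, from left to right, this step is a retro-Diels-Alder loss of dinitrogen from the bicyclic adduct of an azine and an alkene.

C1-N5 and N3-C6 are the two bonds that break, and no pair of atoms that is unbonded on the left is joined on the right. In the reactant, C1 and C6 are the bridgeheads, linked by three bridges of two atoms each: N5 and N3 joined by a double bond, N2 and N8 joined by a double bond, and a two-carbon bridge made of a methylene group and a ring carbon that bears an isopropoxy group. C1 carries a methyl group and is bonded to that oxygen-bearing carbon; C6 carries a hydrogen and is bonded to the methylene group. With both bonds gone, N5 and N3 leave as dinitrogen, `[N:3]#[N:5]`, and N5-N3 rises to a triple bond. The other product is `C[C:1]1=[N:8][N:2]=[CH:6]C[C@H]1OC(C)C`, a six-membered ring of C1, N8, N2, C6 and the two bridge carbons. In it, C1-N8 rises to a double bond, C6-N2 rises to a double bond, and N2-N8 drops to a single bond. C1 and C6 carry stereo marks in the drawn reactant; in the drawn ring product, the one marked stereocentre is the carbon with the isopropoxy group.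

The energies are electronic, in the gas phase; a reaction energy is the difference between the separate, relaxed molecules of the two sides; both levels are run on one set of geometries, from B3LYP-D3(BJ)/def2-SVP. This step's reaction energy reads -32.5 kcal/mol at B3LYP-D3(BJ)/def2-SVP and -35.6 kcal/mol at ωB97M-V/def2-TZVP; that is a shift of -3.1 kcal/mol. For this class (538 counted steps), the median shift is -3.1 kcal/mol, with eight of ten between -3.6 kcal/mol and -2.4 kcal/mol; this step is among those counted and lies inside that span. Given a further step of the class, the estimate of the reaction energy at ωB97M-V/def2-TZVP is the value at B3LYP-D3(BJ)/def2-SVP less 3.1 kcal/mol; the margin is 0.7 kcal/mol (how far the span above reaches from its median); the margin is on the shift between the two levels alone, not on how accurate either level is. Worked on this step, -32.5 kcal/mol less 3.1 kcal/mol makes -35.6 kcal/mol: the value at ωB97M-V/def2-TZVP, to the tenth.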